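Which bonds have to be made and broken in `CC(=O)[N-:2][N+:7](C)=[CH2:4].CC[C:8]#[CH:5]>>CC[C:8]1=[CH:5][N:2](C(C)=O)[N:7](C)[CH2:4]1`? Two bonds form, C4-C8 and N2-C5, and no bond breaks as drawn. C4-N7 drops to a single bond, and C8-C5, a triple bond on the left, is a double bond on the right.

As drawn, from left to right, this step is a 1,3-dipolar cycloaddition of an azomethine imine to an alkyne.

What sits at the reacting atoms? In the azomethine imine `CC(=O)[N-:2][N+:7](C)=[CH2:4]`, N2 bears the negative formal charge and an acetyl group, while N7 bears the positive formal charge and a methyl group. C4 is a methylene end attached to N7. In the alkyne `CC[C:8]#[CH:5]`, C8 bears an ethyl group and C5 is the terminal carbon, with one hydrogen.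

What does the drawn product contain? The product `CC[C:8]1=[CH:5][N:2](C(C)=O)[N:7](C)[CH2:4]1` has a five-membered ring made of C8, C5, N2, N7 and C4. Neither nitrogen bears a formal charge there. The ethyl group stands on the ring carbon C8, the acetyl group on N2 and the methyl group on N7, and C4 is a ring methylene between N7 and C8.

All barriers rest on electronic energies from B3LYP-D3(BJ)/def2-SVP; every barrier is taken from the separated molecules; nothing was optimised in a solvent model: the gas-phase geometries are kept, and the energy in such a model is computed on them as they are.

This step has a barrier of 9.1 kcal/mol in the gas phase and one of 10.5 kcal/mol in a conductor-like polarizable continuum model of toluene; that makes a shift of +1.4 kcal/mol.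

Taking the 187 counted steps of the class together, the shift of the barrier has +1.7 kcal/mol as its median and +1.0 kcal/mol to +3.0 kcal/mol as the span of eight in ten; this step is one of the counted; it lies within that span.

Where a further step of this class comes in, the barrier in the gas phase plus 1.7 kcal/mol serves as the estimate of the one in the conductor-like model of toluene, the margin being 1.3 kcal/mol (so far does the span reach from its median); the margin is as wide as the shift scatters in the class and says nothing of a model's accuracy; with 1.3 kcal/mol of margin on 1.7 kcal/mol, eight cases of ten share the sign of the shift, while its size runs from +1.0 kcal/mol to +3.0 kcal/mol.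

With this step's own numbers the rule reads 9.1 kcal/mol plus 1.7 kcal/mol, or 10.8 kcal/mol, beside 10.5 kcal/mol computed in the conductor-like model of toluene, and that leaves 0.3 kcal/mol, inside the margin; had nothing been added, 1.4 kcal/mol would lie between the two.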